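Take the drawing in front of you: `CC(C)[C@:7]1(C)[C:4](C)=[CH:3][C:9]1=O>>CC(C)/[C:7](C)=[C:4](\C)[CH:3]=[C:9]=O`. Read the left side atom by atom. C7 is a ring carbon that carries a methyl group and an isopropyl group. Next to it sits C4, with a methyl group of its own, and C4 is double-bonded to C3, which bears one hydrogen. C9 is the carbonyl carbon, bonded to both C3 and C7, and the ring has four atoms. As drawn, from left to right, this step is an electrocyclic ring opening of a cyclobutenone to a vinylketene.

What has to change? C9-C7 breaks, and that is the one bond that goes. C3-C4 drops to a single bond. C4-C7 rises to a double bond, and C9-C3 rises to a double bond. By bond order is meant the Wiberg bond order in the IAO basis, by charge the IAO charge, at B3LYP-D3(BJ)/def2-SVP. You now have three questions. How long is C9-C7 at the transition state, how far has each bond come there, and does charge pass between C9 and C7 on the way?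

Begin with the length. The calculation starts from C9-C7 measuring 1.57 Å at the reactant end of the path and arrives at C9-C7 measuring 2.13 Å at the transition state. What about the bond order? The saddle point carries a bond order of 0.39 for C9-C7. C9-C7 has covered 59% of the way to its product bond order. And the other three bonds? Around the ring you read a bond order of 1.38 for C9-C3, a bond order of 1.31 for C4-C7 and a bond order of 1.35 for C3-C4. The transition state is central, and along the path the bonds change in one stage.

Now the charges on the two ends of the breaking bond. You begin with C9 with a charge of 0.37 e at the reactant end of the path and C7 with a charge of -0.01 e. Next come C9 with a charge of 0.39 e at the transition state and C7 with a charge of -0.06 e.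

Energies come last, and they need a convention. Unless something else is named, barriers are counted from the minimum at the reactant end of the path and given in free energy (harmonic, 1 atm), in the gas phase, at ωB97X-D/def2-TZVP//B3LYP-D3(BJ)/def2-SVP. How high is the climb? The step faces a 31.2 kcal/mol barrier in free energy (harmonic, 1 atm) above the minimum at the reactant end of the path at ωB97X-D/def2-TZVP//B3LYP-D3(BJ)/def2-SVP in the gas phase. And where does it end? For the end of the step you have a reaction energy of 2.2 kcal/mol in free energy (harmonic, 1 atm) between the minima at the two ends of the path at ωB97X-D/def2-TZVP//B3LYP-D3(BJ)/def2-SVP in the gas phase.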